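`C[C:9]#[N+:4][CH2-:1].COC[C:5]#[C:2]C>>COC[C:5]1=[C:2](C)[C:9](C)=[N:4][CH2:1]1`

`C[C:9]#[N+:4][CH2-:1].CO[C:5]#[C:2]C>>CO[C:5]1=[C:2](C)[C:9](C)=[N:4][CH2:1]1`

Taken from left to right as drawn, each of the two reactions is a 1,3-dipolar cycloaddition of a nitrile ylide to an alkyne.

Both reactions start from the same nitrile ylide, and in both the partner is an alkyne with a methyl group on C2. In the ylide as drawn, C9 carries a methyl group and a triple bond to N4, N4 holds a positive charge, and C1 is a methylene end with a negative charge. The left-hand side of the methoxymethyl member pairs this ylide with `C[C:2]#[C:5]COC`, and that of the methoxy member pairs it with `C[C:2]#[C:5]OC`. Each right-hand side is one neutral molecule with a five-membered ring. The ring runs through C1, N4, C9, C2 and C5. Two bonds are new on the right: C9-C2 and C1-C5. The alkyne triple bond C2-C5 is a double bond there, the carbon-nitrogen triple bond is a double bond too, and the charges on N4 and C1 are gone. The one group that changes stands on C5 on both sides, directly on an atom whose bonds change. In the methoxy member the oxygen is bonded to C5 itself. In the methoxymethyl member a methylene carbon stands between C5 and that oxygen.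

Structures are not part of the comparison: reactants and products are those optimised at B3LYP-D3(BJ)/def2-SVP for both levels; the four reaction energies are electronic energies, computed for the gas phase; right-hand side less left-hand side, taken between the separate, relaxed molecules of the two sides: that is either member's reaction energy; lower means further towards the negative; at 1.0 kcal/mol or less apart, two reaction energies are too close to call.

At M06-2X/def2-TZVP the methoxymethyl member shows a reaction energy of -91.0 kcal/mol, the methoxy member one of -99.5 kcal/mol; the difference comes to 8.5 kcal/mol, and the lower value belongs to the methoxy member.

Taken at ωB97M-V/def2-TZVP, the reaction energy is -96.4 kcal/mol in the methoxymethyl member's case and -105.2 kcal/mol in the methoxy member's: a difference of 8.8 kcal/mol, and the methoxy member lies lower.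

The methoxy member's reaction energy less the methoxymethyl member's equals the energy of an exchange on paper, in which the methoxy member's reaction runs forwards and the methoxymethyl member's backwards.

Between M06-2X/def2-TZVP and ωB97M-V/def2-TZVP the shifts in reaction energy are -5.4 kcal/mol for the methoxymethyl member, -5.7 kcal/mol for the methoxy member; with its sign, the difference is -8.5 kcal/mol before and -8.8 kcal/mol after the change, 0.3 kcal/mol apart.

For this class the count runs over 330 pairs, which draw on 305 reactions: a reaction energy shifts by 4.7 kcal/mol in the median, a difference by 0.2 kcal/mol (sizes only); eight in ten differences change by 0.5 kcal/mol at most; of 187 pairs with a lower member at M06-2X/def2-TZVP, that member is still the lower at ωB97M-V/def2-TZVP in 174, the other one in none, and the call is too close in 13; this pair is one of the pairs counted for the class.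

Given a further pair from this class, estimate the difference at ωB97M-V/def2-TZVP by the one at M06-2X/def2-TZVP; eight times out of ten the two lie within 0.5 kcal/mol; the ranking is kept in 174 of 187 ranked pairs; one reaction energy alone shifts by 4.7 kcal/mol in the median, at least double the 0.2 kcal/mol of a difference; the 0.5 kcal/mol reflects how the differences scatter, not how accurate either level is.

The rule, applied to this pair, misses by 0.3 kcal/mol, within the 0.5 kcal/mol allowed; and the methoxy member keeps the lower reaction energy from M06-2X/def2-TZVP to ωB97M-V/def2-TZVP.

How often such an estimate holds was counted on some computed cases of the class; for further cases it may hold less often.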